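Two imidazole rings, each carrying a methyl group on a ring nitrogen, are joined through an amide link in `CN(C)CCNC(=O)c1nc(NC(=O)c2n(C)c[c:5]([NH:3][C:7](=[O:4])[CH:6](Cl)Cl)[n:1]2)cn1C`. Start at the ring that carries the label C5. That ring carbon is bonded to the ring nitrogen N1 and to the amide nitrogen N3, which holds the hydrogen H3. From N3 you step to the carbonyl carbon C7, which bears the oxygen O4 and the carbon C6, and C6 holds two chlorine atoms and a hydrogen. The other ring leads away through a second amide, whose nitrogen runs along a two-carbon chain to a dimethylamino group.

What moves here? The step is a rotation around the carbon-nitrogen bond of an N-aryl amide. Look at what sits on that axis: N3 brings C5 and H3, and C7 brings O4 and C6. The whole ring system travels with C5, while the dichloromethyl end travels with C7. The drawing leaves several things open: which neighbour of N3 faces O4, what the axis bond does, how N3 behaves, and whether other bonds join in. Both energies and geometries come from a neural network potential, OrbMol v2.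

Which neighbour faces O4? C5 and H3 trade places: C5 is on the side of O4 before the turn, H3 after the turn. Now follow the torsions through the motion. The torsion O4-C7-N3-H3 is about -175° before the turn, 62° at the saddle and about 5° after the turn. The torsion O4-C7-N3-C5 is about 0° before the turn, -65° in the transition state and about 180° after the turn. How do those two groups stand at the top? At the saddle point C5 and H3 straddle the carbonyl plane and lean toward O4.

What happens to the axis bond? C7-N3 passes from 1.35 Å before the turn to 1.44 Å at the saddle and to 1.37 Å after the turn. And the nitrogen? The sum of the three bond angles at N3 goes from 360° before the turn to about 335° at the saddle and to 360° after the turn.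

Do other bonds join in? They do, on both sides of the axis. C5-N3 turns as well on the way. The departure from flat about C5-N3 passes from about 5° through about 35° at the transition state to about 55°. Over at the far end of the carbonyl, a turn about C7-C6 comes with the motion. Before the turn C7-C6 is 1.53 Å, at the saddle point 1.52 Å, after the turn 1.54 Å. OrbMol v2 mimics ωB97M-V with def2-TZVPD.

Now you have the shape at all three points, and one question remains: what does the motion cost?

The measure is gas-phase electronic energy, from the first minimum, if nothing else is said. The turn demands a climb of 21.6 kcal/mol in electronic energy to the saddle point, alongside a barrier of 21.0 kcal/mol in free energy (298 K, one atmosphere, low modes after Grimme). The barrier is that of one starting conformer. And where does the motion finish? Counted from the start, the final form is 5.9 kcal/mol higher in electronic energy. From that final form you face a barrier of 15.7 kcal/mol in electronic energy for the way back. The free energy of the step at 298 K comes to 6.2 kcal/mol. Only one of the two paths over the top was computed.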